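`C[C:6]#[N+:5][O-:2].C[C:1](C(F)(F)F)=[O:4]`

Two bonds have to form here, C6-O4 and O2-C1, and the reaction as drawn is `C[C:6]#[N+:5][O-:2].C[C:1](C(F)(F)F)=[O:4]>>C[C:6]1=[N:5][O:2][C@@:1](C)(C(F)(F)F)[O:4]1`. As drawn, from left to right, this step is a 1,3-dipolar cycloaddition of a nitrile oxide to a carbonyl group. Neither multiple bond at the reacting atoms is cut through: C6-N5 drops to a double bond and O4-C1 drops to a single bond.

The left side holds two separate molecules. The nitrile oxide `C[C:6]#[N+:5][O-:2]` has a triple bond from C6 to N5, a formal positive charge on N5, and a formal negative charge on O2, which is singly bonded to N5. A methyl group sits on C6. The second molecule is the ketone `C[C:1](=[O:4])C(F)(F)F`, with a double bond from C1 to O4 and with a methyl group and a trifluoromethyl group on C1.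

The right side holds one molecule, `C[C:6]1=[N:5][O:2][C@@:1](C)(C(F)(F)F)[O:4]1`, and it carries no formal charges. The new bond C6-O4 joins the carbon end of the nitrile oxide to the carbonyl oxygen, and the new bond O2-C1 joins the negatively charged oxygen of the nitrile oxide to the carbonyl carbon. A five-membered ring closes, running C6, N5, O2, C1, O4. C1 is a stereocentre in the product, drawn with one configuration.

Everything here is at B3LYP-D3(BJ)/def2-SVP in the gas phase, the geometries and harmonic frequencies too; for both reaction energies the reactant side's energy is taken off the product side's: a difference between the separate, relaxed molecules of the two sides; throughout this class two molecules become one. This step's reaction energy is -37.2 kcal/mol in electronic energy and -33.4 kcal/mol with zero-point energy: a correction of +3.8 kcal/mol. Zero-point energy is what vibrations hold even at absolute zero; where two molecules join, part of their translation and rotation turns into new vibrations, which add to the product side's zero-point energy. Over 22,029 computed steps of every class in which two molecules become one (up to 28 non-hydrogen atoms), the corrections have their median at +4.5 kcal/mol; +3.4 kcal/mol to +5.6 kcal/mol holds four in five; without a class to go by, the estimate is the electronic reaction energy plus 4.5 kcal/mol, give or take 1.1 kcal/mol. That margin comes from the classes counted, most of them cycloadditions, and holds less often outside them. Within the class, over 73 counted steps, the correction has its median at +3.8 kcal/mol; +3.1 kcal/mol to +4.8 kcal/mol holds four of five; the step told here stands inside that range. With the class known, add 3.8 kcal/mol to a further step's electronic reaction energy to get the one with zero-point energy, with a margin of 1.0 kcal/mol, as far as that range reaches from the median; the two margins come from how far the corrections scatter; the error of the level itself is in neither. The coarser rule, worked on this step, gives -32.7 kcal/mol where the calculation has -33.4 kcal/mol: 0.7 kcal/mol apart, inside the coarser rule's margin of 1.1 kcal/mol. The class's rule on this step: -37.2 kcal/mol plus 3.8 kcal/mol gives -33.4 kcal/mol, which is the computed value to the tenth; here the class's rule comes nearer.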